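A: At first sight there is a five-membered ring and the two fragments it falls into: `C[n:3]1[n:2][n:4][c:7](-c2cc(F)cc(F)c2)[n:9]1>>C[N-:3][N+:9]#[C:7]c1cc(F)cc(F)c1.[N:2]#[N:4]`. The forecaster reasoned that this ring would have to give up its stabilization before it could open.

B: As drawn, from left to right, this step is a loss of dinitrogen from a 2,5-disubstituted tetrazole to a nitrile imine. Which atoms do what in the drawing?

A: N3 carries the methyl group and C7 the difluorophenyl ring. C7-N4 and N3-N2 break. N2 and N4 leave as dinitrogen, while N3, N9 and C7 stay joined in a chain. The drawn product has a triple bond between N9 and C7, a formal positive charge on N9 and a formal negative charge on N3.

B: What about the barrier, judged from the structures alone?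

A: The forecaster argued that the ring would have to distort toward two separating fragments. It thought that the aryl group and the two fluorine atoms would shift the barrier by a small amount. The forecaster concluded that the cost of opening the ring would set the barrier.

B: And the two breaking bonds at the saddle point?

A: The forecaster expected both to be stretched appreciably from their ring values. It reasoned that the carbon end would gain from triple-bond formation with N9. It thought that the nitrogen lone pairs in the ring would support N3-N2. Those two arguments would give each bond its guessed length.

B: What look would that give the transition state?

A: The forecaster concluded that it would be central, with both bonds stretched and the fragments still bound.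

B: Now the calculation. Is there a proper saddle point between the two ends?

A: The optimised structure has a single imaginary frequency of 407i cm-1, and along the path the bonds change in one stage.

B: Before any energy, what is the convention?

A: Unless something else is named, an energy here is an enthalpy at ωB97M-V/def2-TZVP on geometries from B3LYP-D3(BJ)/def2-SVP in the gas phase, and a barrier is counted from the minimum at the reactant end of the path.

B: How high is the climb, then?

A: The calculation gives a barrier of 49.5 kcal/mol in enthalpy above the minimum at the reactant end of the path at ωB97M-V/def2-TZVP//B3LYP-D3(BJ)/def2-SVP in the gas phase. The blind forecast of 40.0 kcal/mol for the barrier in enthalpy above the minimum at the reactant end of the path at ωB97M-V/def2-TZVP//B3LYP-D3(BJ)/def2-SVP in the gas phase came out 9.5 kcal/mol too low. The same path carries a reaction energy in enthalpy between the minima at the two ends of the path at ωB97M-V/def2-TZVP//B3LYP-D3(BJ)/def2-SVP in the gas phase that comes to 25.9 kcal/mol.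

B: Take the bonds one at a time. Where do they start?

A: The reactant has a C7-N4 distance of 1.36 Å at the reactant end of the path, beside an N3-N2 distance of 1.33 Å. The saddle point has a C7-N4 distance of 1.83 Å at the transition state. The forecast of 2.00 Å for C7-N4 came out 0.17 Å too long. The other breaking bond shows an N3-N2 distance of 2.18 Å. The forecast of 1.75 Å for N3-N2 came out 0.43 Å too short.

B: Distances are one measure. What do the electrons say?

A: The charges are IAO charges and the bond orders are of Wiberg's kind, in the IAO basis, at B3LYP-D3(BJ)/def2-SVP. The breaking bonds show a C7-N4 bond order of 0.49 at the transition state and an N3-N2 bond order of 0.31. The two bonds of the emerging fragments show a C7-N9 bond order of 1.84 and an N2-N4 bond order of 2.54.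

B: And the charges on the atoms that part company?

A: The nitrogen with the methyl group carries 0.15 e on N3 at the reactant end of the path and -0.17 e on N3 at the transition state. The ring nitrogen bonded to carbon has -0.21 e on N4 at the reactant end of the path and -0.06 e on N4 at the transition state.

B: How is the motion at the saddle point shared out?

A: C7-N4 makes up 82% of the stretching of the two breaking bonds in the imaginary mode, and N3-N2 makes up 18% of the stretching of the two breaking bonds in the imaginary mode.

B: How far have the two bonds come?

A: C7-N4 stands at 63% of its change in bond order at the transition state, and N3-N2 stands at 76% of its change in bond order. On average the two breaking bonds stand at 70% of their change in bond order, with a synchronicity of 0.91 at the transition state.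

B: Where on the path does that place the transition state?

A: The blind forecast that the transition state would be central does not hold: the transition state is late.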